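The reaction of the 2-chlorophenyl member is drawn as `CO[c:3]1o[cH:2][cH:4][cH:9]1.Clc1ccccc1[CH:6]=[O:5]>>CO[C@@:3]12O[C@@H:2]([CH:4]=[CH:9]1)[O:5][C@H:6]2c1ccccc1Cl`, and that of the cyclobutyl member as `CO[c:3]1o[cH:2][cH:4][cH:9]1.C1CC([CH:6]=[O:5])C1>>CO[C@@:3]12O[C@@H:2]([CH:4]=[CH:9]1)[O:5][C@H:6]2C1CCC1`. In both, the furan `CO[c:3]1[cH:9][cH:4][cH:2]o1` carries its methoxy group on C3, while C2, on the other side of the ring oxygen, carries a hydrogen. The second molecule is an aldehyde whose carbonyl carbon C6 bears the group that varies, with the carbonyl oxygen O5 attached to it. Two bonds form, C3-C6 and C2-O5. The one change sits directly on C6, an atom that gains a bond, and next to O5, which gains the other. On one side stands an aryl ring with a chlorine at its ortho position, on the other a saturated ring of four carbons.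

From these structures the forecaster reasoned that conjugation with the carbonyl and the inductive pull of chlorine would make C6 more electrophilic in the 2-chlorophenyl member, though it was probably mistaken about the aryl conjugation, which usually makes a carbonyl carbon less electrophilic. The cyclobutyl group was thought to donate weakly and to leave C6 less electrophilic. The forecaster expected the 2-chlorophenyl member to have the lower barrier, and it guessed a definite size for the gap.

Unless something else is named, barriers are counted from the separated molecules and given in electronic energy, in the gas phase, at ωB97M-V/def2-TZVP//B3LYP-D3(BJ)/def2-SVP. The blind forecast that the 2-chlorophenyl member would have the lower barrier holds: the barrier in electronic energy above the separated molecules at ωB97M-V/def2-TZVP//B3LYP-D3(BJ)/def2-SVP in the gas phase for the 2-chlorophenyl member, 23.2 kcal/mol, is lower than that for the cyclobutyl member, 24.9 kcal/mol. For the size of the gap, the blind forecast of 5.0 kcal/mol for the gap by which the 2-chlorophenyl member would lie below the other, both barriers taken in electronic energy above the separated molecules at ωB97M-V/def2-TZVP//B3LYP-D3(BJ)/def2-SVP in the gas phase, came out 3.3 kcal/mol too large. Stated from one member to the other, the barrier in electronic energy above the separated molecules at ωB97M-V/def2-TZVP//B3LYP-D3(BJ)/def2-SVP in the gas phase of the cyclobutyl member lies 1.7 kcal/mol above that of the 2-chlorophenyl member. Beside this stands a second pair of barriers: the barrier in electronic energy above the separated molecules at B3LYP-D3(BJ)/def2-SVP in the gas phase for the cyclobutyl member, 22.8 kcal/mol, is higher than that for the 2-chlorophenyl member, 21.2 kcal/mol.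

The reading of each transition state starts from how far each forming bond has come, and bond orders are Wiberg bond orders in the IAO basis, at B3LYP-D3(BJ)/def2-SVP. The varied group stands on C6. The bond to ask about now is C3-C6, which joins that carbon to the methoxy-bearing carbon of the furan. The two members are about the same in the mean share of their change in bond order that the two forming bonds have made and the share of its change in bond order that C3-C6 has made, all at the transition state. On the position along the path, the transition state is central in both members.

The remaining bond is C2-O5, which closes at the carbonyl oxygen attached to C6. The share of its change in bond order that C2-O5 has made at the transition state of the cyclobutyl member, 40%, is smaller than that at the transition state of the 2-chlorophenyl member, 52%. Each member then has its own balance between the two forming bonds: C3-C6 and C2-O5 are about equally far along at the transition state of the 2-chlorophenyl member, while C3-C6 is further along than C2-O5 at the transition state of the cyclobutyl member. How evenly the two bonds change is the next question, and the synchronicity at the transition state of the 2-chlorophenyl member, 0.97, is larger than that at the transition state of the cyclobutyl member, 0.80. The end of the step remains: the reaction energy in electronic energy between the separate, relaxed molecules of the two sides at ωB97M-V/def2-TZVP//B3LYP-D3(BJ)/def2-SVP in the gas phase for the 2-chlorophenyl member, -0.2 kcal/mol, is higher than that for the cyclobutyl member, -1.6 kcal/mol.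

Does the share of C2-O5 go along with the barrier in this pair?

In this pair the lower barrier in electronic energy above the separated molecules at ωB97M-V/def2-TZVP//B3LYP-D3(BJ)/def2-SVP in the gas phase goes with the larger share of its change in bond order that C2-O5 has made at the transition state.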